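`C[CH:5]([OH:1])[NH:3]C1(N)CO1`

Student: If I quote a barrier for this fragmentation, how much does the number depend on the level at which it is taken?

Tutor: Start with the ring in which the bonds change. At the saddle point the reacting atoms C5, H5 and N3 form a ring of three atoms. Read the step off the structures. The reactant `C[CH:5]([OH:1])[NH:3]C1(N)CO1` has a carbon, C5, that carries a methyl group, the hydroxyl oxygen O1, the hydrogen H5 and the nitrogen N3. That nitrogen links C5 to the ring carbon of an epoxide, which also bears an amino group. In the step, C5-H5 breaks and N3-H5 forms. C5-N3 breaks as well, so the molecule falls into two fragments. One is `NC1([NH2:3])CO1`, in which N3 has become a second amino group on the epoxide carbon. The other is `[H]/[O+:1]=[C-:5]\C`, where C5 keeps only its methyl group and O1; as drawn, C5-O1 rises to a double bond, with a formal positive charge on O1 and a formal negative charge on C5.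

The saddle point and the minima on both sides of it were optimised at B3LYP-D3(BJ)/def2-SVP. Every other level is a single point on those geometries. Two things are open. How high is the climb at each level? And what does each level give for the energy of the step itself?

One convention comes before any energy: what follows is electronic energy at B3LYP-D3(BJ)/def2-SVP in the gas phase wherever nothing else is named, with each barrier counted from the minimum at the reactant end of the path. For the climb at the geometry's own level the calculation gives a 77.5 kcal/mol barrier in electronic energy above the minimum at the reactant end of the path at B3LYP-D3(BJ)/def2-SVP in the gas phase. With the same functional and basis set and the dispersion term left out, it gives a 77.0 kcal/mol barrier in electronic energy above the minimum at the reactant end of the path at B3LYP/def2-SVP//B3LYP-D3(BJ)/def2-SVP in the gas phase. The next functional gives an 84.5 kcal/mol barrier in electronic energy above the minimum at the reactant end of the path at M06-2X/def2-TZVP//B3LYP-D3(BJ)/def2-SVP in the gas phase. The third gives an 82.4 kcal/mol barrier in electronic energy above the minimum at the reactant end of the path at ωB97M-V/def2-TZVP//B3LYP-D3(BJ)/def2-SVP in the gas phase.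

Now the energy of the step, in the same order of levels. At the geometry's own level the calculation gives a reaction energy of 63.9 kcal/mol in electronic energy between the minima at the two ends of the path at B3LYP-D3(BJ)/def2-SVP in the gas phase. Next comes a reaction energy of 61.6 kcal/mol in electronic energy between the minima at the two ends of the path at B3LYP/def2-SVP//B3LYP-D3(BJ)/def2-SVP in the gas phase. Then the calculation gives a reaction energy of 64.3 kcal/mol in electronic energy between the minima at the two ends of the path at M06-2X/def2-TZVP//B3LYP-D3(BJ)/def2-SVP in the gas phase. The remaining level gives a reaction energy of 61.4 kcal/mol in electronic energy between the minima at the two ends of the path at ωB97M-V/def2-TZVP//B3LYP-D3(BJ)/def2-SVP in the gas phase.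

That leaves your question, the shift of the barrier against the geometry's own level. By the calculation, going from B3LYP-D3(BJ)/def2-SVP to B3LYP/def2-SVP//B3LYP-D3(BJ)/def2-SVP, in electronic energy in the gas phase, moves the barrier, counted from the minimum at the reactant end of the path, by 0.5 kcal/mol, which counts as about the same. For the second functional, going from B3LYP-D3(BJ)/def2-SVP to M06-2X/def2-TZVP//B3LYP-D3(BJ)/def2-SVP, in electronic energy in the gas phase, raises the barrier, counted from the minimum at the reactant end of the path, by 7.0 kcal/mol. For the third, going from B3LYP-D3(BJ)/def2-SVP to ωB97M-V/def2-TZVP//B3LYP-D3(BJ)/def2-SVP, in electronic energy in the gas phase, raises the barrier, counted from the minimum at the reactant end of the path, by 4.9 kcal/mol.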